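Student: In the step `C[C:3]1(C)[O:9][CH:8]=[C:7]1c1cccc(C(F)(F)F)c1>>C[C:3](C)=[C:7](c1cccc(C(F)(F)F)c1)[CH:8]=[O:9]`, what happens to the ring, and how high is the climb?

Tutor: Let us begin with the bonds. O9-C3 breaks. C7-C3 rises to a double bond. O9-C8 rises to a double bond. C8-C7 drops to a single bond. So the drawing turns the ring oxygen into an aldehyde oxygen, and the ring carbon with the two methyl groups becomes one end of a new alkene.

The step drawn here, read from left to right, is a four-electron ring opening of a 2H-oxete.

Now look at what sits on the reacting atoms. The ring of the reactant has four members. C3 carries two methyl groups, C8 carries one hydrogen, and C7 carries a phenyl ring with a trifluoromethyl group in the meta position. That leaves several open questions. How far has O9-C3 stretched at the saddle point? How far have the ring bonds moved there? Does O9 take up electrons as it parts from C3?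

Take the length of the breaking bond. The path starts with O9-C3 at 1.50 Å at the reactant end of the path and passes through O9-C3 at 2.09 Å at the transition state. To say how far a bond has changed, we need a scale: bond orders are Wiberg bond orders in the IAO basis and charges are IAO charges, at B3LYP-D3(BJ)/def2-SVP. On that scale, O9-C3 has made 59% of its change in bond order at the transition state, with O9-C3 with a bond order of 0.40.

What of the neighbouring ring bonds at that point? The optimised saddle point has O9-C8 with a bond order of 1.44, C7-C3 with a bond order of 1.14 and C8-C7 with a bond order of 1.41.

Now the electrons. The calculation pairs a charge of -0.37 e on O9 at the reactant end of the path with a charge of -0.45 e on O9 at the transition state. Beside these stand a charge of 0.26 e on C3 at the reactant end of the path and a charge of 0.27 e on C3 at the transition state.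

Where does this point lie between reactant and product? The saddle point is central, and the path runs in one stage.

That brings us to your second question, the height. Here is the footing for the energies: barriers are counted from the reactant at its lowest located minimum; unless something else is named they are given in free energy (low modes after Grimme, 1 M), in the gas phase, at ωB97M-V/def2-TZVP//B3LYP-D3(BJ)/def2-SVP. The climb comes out as a barrier of 26.1 kcal/mol in free energy (low modes after Grimme, 1 M) above the reactant at its lowest located minimum at ωB97M-V/def2-TZVP//B3LYP-D3(BJ)/def2-SVP in the gas phase.

What does a surrounding continuum do to that climb? Going from the gas phase to a conductor-like polarizable continuum model of acetonitrile at B3LYP-D3(BJ)/def2-SVP, in electronic energy, lowers the barrier, counted from the reactant at its lowest located minimum, by 2.0 kcal/mol. For the other solvent, going from the gas phase to a conductor-like polarizable continuum model of toluene at B3LYP-D3(BJ)/def2-SVP, in electronic energy, lowers the barrier, counted from the reactant at its lowest located minimum, by 1.1 kcal/mol.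

And where does the step end? It closes with a reaction energy of -17.7 kcal/mol in free energy (low modes after Grimme, 1 M) between the separate, relaxed molecules of the two sides at ωB97M-V/def2-TZVP//B3LYP-D3(BJ)/def2-SVP in the gas phase.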